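`CNCC(=O)Nc1cc(OC)ccc1[C:5](c1ccc2c(c1)C=CC(C)(C)O2)=[CH2:1].C1CC[CH:3]CC1`

I read the drawn structures. C1 is a methylene carbon with two hydrogens, double-bonded to C5. C5 carries two aryl rings. One ring bears a methoxy group and, on the carbon next to the C5 attachment, an amide nitrogen. The other ring is fused to a six-membered ring with one oxygen. C3 is the radical carbon of the cyclohexyl radical, with one hydrogen and two ring neighbours. OrbMol v2, a neural network potential, gave the structures and energies.

Here is the step: `CNCC(=O)Nc1cc(OC)ccc1[C:5](c1ccc2c(c1)C=CC(C)(C)O2)=[CH2:1].C1CC[CH:3]CC1>>CNCC(=O)Nc1cc(OC)ccc1[C:5](c1ccc2c(c1)C=CC(C)(C)O2)[CH2:1][CH:3]1CCCCC1`. One bond forms, C1-C3. C1-C5 drops to a single bond. As drawn, the unpaired electron sits on C3 in the reactant and on C5 in the product.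

This is an addition of a carbon radical to the methylene end of a vinyl arene.

The forecaster reasoned that the unpaired electron would spread over both aryl rings on C5. It thought a new carbon-carbon single bond in place of a pi bond should make the step clearly exothermic. The forecaster expected an early transition state with a long forming bond. The forecaster reasoned that the electronic part of the barrier should be small. It argued that the entropy lost when two species combine should dominate the free energy barrier.

Now the geometry. I note the double bond, with C1-C5 measuring 1.33 Å at the reactant end of the path. Next I commit to the saddle point. The optimised structure has C1-C3 measuring 2.34 Å at the transition state, beside C1-C5 measuring 1.36 Å. The forecast of 2.38 Å for C1-C3 is 0.04 Å longer than the calculated value and counts as a hit. On the other side of the step I find C1-C3 measuring 1.55 Å at the product end of the path, beside C1-C5 measuring 1.50 Å.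

Now I need energies. The measure is free energy (Grimme, 1 atm) in the gas phase, the zero the separated molecules, save where noted.

How high is the barrier? The calculation gives a barrier of 14.4 kcal/mol. Only one starting conformer was followed. The blind forecast of 12.0 kcal/mol for the barrier lies 2.4 kcal/mol under the calculated value. A class correction from DFT has the separated reactants raised by four tenths of a kcal/mol.

Where does the step finish? I settle on a reaction energy of -19.0 kcal/mol, between the separate, relaxed molecules of the two sides. The potential learned from ωB97M-V/def2-TZVPD.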